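In the step `C[C:3](C)=[CH:1]O[CH:9](C)[CH:4]=O>>C[C:3](C)([CH:4]=O)[CH:1]1O[CH:9]1C`, the alkene carbon C3 bears two methyl groups, and the other alkene carbon, C1, bears one hydrogen and an ether oxygen. What is called its class here: steps of two public data sets, computed anew, whose bonds form, break and change in order between the same elements and in the same pattern as this one's. The reactant is an enol ether that also holds an aldehyde. The ether oxygen links C1 to C9, a carbon that carries one hydrogen, one methyl group and the formyl group, whose carbon is C4. C4 bears one hydrogen and a double bond to its own oxygen. C3 and C1 are joined by the one carbon-carbon double bond of the molecule, and C3 carries no hydrogen. No ring is drawn in the reactant. Reactant and product are isomers, and a single molecule takes part in the step. C9-C4 breaks, which parts the formyl group from C9. C3-C4 forms, and the formyl group is then bound through C4 to the methyl-bearing end of the alkene. C9-C1 forms as a new bond between the two carbons on either side of the ether oxygen. C3-C1 drops to a single bond. The carbon-oxygen double bond of the formyl group stays as drawn, as do both bonds of the ether oxygen, and every hydrogen stays on its carbon. At the saddle point the reacting atoms form a ring of four atoms: C1, C3, C4 and C9. The product is an epoxide, with C1, C9 and the ether oxygen in a ring of three atoms; C9 bears the methyl group in that ring, and C3, now a quaternary carbon, stands on C1 as a substituent with its two methyl groups and the formyl group. Counted from the minimum at the reactant end of the path: electronic energies, gas phase, geometries from B3LYP-D3(BJ)/def2-SVP throughout. +0.7 kcal/mol: by so much this step's barrier moves from M06-2X/def2-TZVP, 72.8 kcal/mol, to ωB97M-V/def2-TZVP, 73.5 kcal/mol. Eight of ten of the 256 steps of its class computed alike show a move between -0.4 kcal/mol and +2.1 kcal/mol, with a median of +0.8 kcal/mol: this step lies inside that span. In eight of ten or more of these steps the class's median, added to the barrier at M06-2X/def2-TZVP, gave the barrier at ωB97M-V/def2-TZVP to within 1.3 kcal/mol: on a next step of the class computed alike allow for that much. On this step itself 72.8 kcal/mol with the median added gives 73.6 kcal/mol, 0.1 kcal/mol from the 73.5 kcal/mol at ωB97M-V/def2-TZVP: within that allowance; taken as it is, the barrier at M06-2X/def2-TZVP misses that at ωB97M-V/def2-TZVP by 0.7 kcal/mol; this step is one of the 256 steps counted.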